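`C[C@@:9]1([CH:6]=O)[CH:4]=[CH:3][CH:5]=[C:2]1C1CCCC1>>C[C:9]1=[CH:4][CH:3]=[CH:5][C@:2]1(C1CCCC1)[CH:6]=O`

`C[C@@:9]1([CH:6]=O)[CH:4]=[CH:3][CH:5]=[C:2]1Oc1ccccc1>>C[C:9]1=[CH:4][CH:3]=[CH:5][C@:2]1(Oc1ccccc1)[CH:6]=O`

The pair shown is made of two reactions of a single class: from left to right as drawn, a [1,5]-sigmatropic shift of an acyl group around a cyclopentadiene ring each time.

The single change between the two structures is the group on C2: a cyclopentyl ring in the cyclopentyl member, a phenoxy group in the phenoxy member. Cyclopentyl is tied to C2 through one of its ring carbons, phenoxy through its oxygen, with the phenyl ring on the far side of that oxygen.

Left-hand side of each reaction: a five-membered carbon ring, running C9, C4, C3, C5, C2 and back to C9. C9 carries a methyl group and the formyl group, whose carbon is C6. Right-hand side of each: the same five ring atoms, with the formyl group on C2 and the methyl group alone on C9.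

Bond changes, told once for both members: C6-C2 is a new bond, and C6-C9 is lost. As drawn, C9-C4 and C5-C3 are double on the right-hand side and single on the left. C2-C5 and C3-C4 are single on the right-hand side and double on the left.

Where the changed group sits: on C2 on both sides, so directly on an atom whose bonds change. C2 is one end of the new bond C6-C2 and one end of C2-C5. On the left-hand side, the group's ring neighbour C9 holds C6. On the right-hand side, the group and C6 are both bonded to C2.

The four numbers rest on the structures optimised in the gas phase; a reaction energy is, for both members, the difference between the reactant and the product, each at its lowest located minimum, left-hand side subtracted from right-hand side; the level B3LYP-D3(BJ)/def2-SVP and electronic energy are common to the four reaction energies; lower means more negative or less positive, and a lower member is named only where the two differ by more than 1.0 kcal/mol.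

For the reaction energy in the gas phase the calculation returns -0.9 kcal/mol for the cyclopentyl member and 1.8 kcal/mol for the phenoxy member; the two differ by 2.7 kcal/mol, with the cyclopentyl member the lower.

In a conductor-like polarizable continuum model of toluene the cyclopentyl member shows a reaction energy of -0.9 kcal/mol, the phenoxy member one of 2.0 kcal/mol: the cyclopentyl member is lower in reaction energy by 2.9 kcal/mol.

The difference, the phenoxy member's reaction energy less the cyclopentyl member's, is itself a reaction energy: that of a formal exchange, the phenoxy member's reaction run forwards and the cyclopentyl member's run backwards.

From the gas phase to the conductor-like model of toluene, 0.0 kcal/mol is the shift of the cyclopentyl member's reaction energy and +0.2 kcal/mol that of the phenoxy member's; the difference between the two changes by 0.2 kcal/mol, from +2.7 kcal/mol to +2.9 kcal/mol.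

In this class, where 126 pairs of 121 reactions are counted, 0.1 kcal/mol is the median size of a difference's change, 0.2 kcal/mol that of a reaction energy's shift; in eight pairs out of ten the change is 0.3 kcal/mol or less; ranking is possible in the gas phase for 60 pairs: in the conductor-like model of toluene the ranking comes out the same in 56, opposite in none, too close to call in 4; this pair is part of that count.

If the pair is a new one of this class, take the difference in the conductor-like model of toluene to be its value in the gas phase: within 0.3 kcal/mol of that value eight times out of ten; the ranking is kept in 56 of 60 ranked pairs; one reaction energy alone shifts by 0.2 kcal/mol in the median, at least double the 0.1 kcal/mol of a difference; the accuracy of the continuum model is not what these counts test.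

This pair: a change of 0.2 kcal/mol in the difference, within the 0.3 kcal/mol that covers eight pairs in ten; and the cyclopentyl member keeps the lower reaction energy from the gas phase to the conductor-like model of toluene.

How often such an estimate holds was counted on some computed cases of the class; for further cases it may hold less often.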